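`CC(C)O/[CH:1]=[CH:6]/[CH2:9][B:5](Cl)Cl>>CC(C)O[C@@H:1]([CH:6]=[CH2:9])[B:5](Cl)Cl`

`N#CC/[CH:1]=[CH:6]/[CH2:9][B:5](Cl)Cl>>N#CC[C@H:1]([CH:6]=[CH2:9])[B:5](Cl)Cl`

The two reactions drawn here belong to one class: read from left to right, each is a 1,3-borotropic shift of an allylboron compound.

Common to both reactions is the allyl frame with its boron end: a chain of three carbon atoms, C1, C6 and C9, with a double bond between C1 and C6, and with C9 bonded to B5, a boron atom that carries two chlorine atoms. In both reactions, B5-C1 forms and B5-C9 breaks in the same step. C6-C1 drops to a single bond, and C9-C6 rises to a double bond. The two chlorine atoms stay on B5 throughout. One group is changed between the two molecules, and it sits on C1, the atom that gains the bond to boron. In the isopropoxy member, C1 carries the oxygen atom of an isopropoxy group. In the cyanomethyl member, C1 carries a methylene carbon bearing a cyano group. Each product has boron on C1, which is now bonded to hydrogen, B5, C6 and the group of its member. C6 and C9 form a terminal vinyl group on that carbon, with C9 as a methylene end.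

Two barriers that lie 1.0 kcal/mol or less apart count as too close to call; the two barriers have the same kind of zero: the reactant at its lowest located minimum; each structure is optimised at B3LYP-D3(BJ)/def2-SVP, and the harmonic frequencies are computed on it at the same level; the barriers are given at B3LYP-D3(BJ)/def2-SVP, in the gas phase, all of them; a free energy here means 298.15 K and an ideal gas at 1 atm for every molecule.

The barriers in electronic energy are 29.4 kcal/mol for the isopropoxy member and 24.7 kcal/mol for the cyanomethyl member, a gap of 4.7 kcal/mol with the cyanomethyl member as the lower.

The isopropoxy member comes to a barrier of 30.6 kcal/mol in free energy, the cyanomethyl member to one of 26.9 kcal/mol: the two lie 3.7 kcal/mol apart, and the cyanomethyl member has the lower barrier.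

Going from electronic energy to free energy, the barrier of the isopropoxy member moves by +1.2 kcal/mol, that of the cyanomethyl member by +2.2 kcal/mol; the cyanomethyl member's barrier less the isopropoxy member's makes a gap of -4.7 kcal/mol before the change and of -3.7 kcal/mol after, a move of 1.0 kcal/mol.

Taking the counted pairs of the class together, 130 pairs of 95 reactions, a gap moves by 0.5 kcal/mol in the median where a barrier moves by 2.2 kcal/mol (sizes alone), and by 0.9 kcal/mol or less in eight pairs of ten; where the gap is called in electronic energy, in 88 pairs, the order holds in free energy in 82, turns in none and is too close to call in 6; this pair is among those counted.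

Should a further pair of this class come up, the gap in electronic energy stands for the gap in free energy, give or take 0.9 kcal/mol in eight cases of ten; a single barrier is another matter: its median move, 2.2 kcal/mol, is at least twice the gap's, 0.5 kcal/mol; how true the harmonic treatment is lies outside these numbers.

Worked on this pair: a move of 1.0 kcal/mol, beyond the allowance of 0.9 kcal/mol; the cyanomethyl member has the lower barrier in electronic energy and in free energy alike: the order holds.

How often such an estimate holds was counted on some computed cases of the class; for further cases it may hold less often.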